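The forecaster could see the two drawn structures, the list of bonds that change, the level of theory and the medium; no energy, length or bond order from the calculation was available to it. The reactant is `C[C:1](=[C:3](N)N)[CH2:2][CH:5]=O` and the product is `C[C:1]([C:3](N)(N)[CH:5]=O)=[CH2:2]`. In the reactant the formyl carbon C5 is bonded to the methylene carbon C2, and C1 is doubly bonded to C3, the carbon that bears two amino groups. In the product C5 is bonded to C3, and C2 is a terminal methylene carbon doubly bonded to C1. Between the two pictures C2-C5 breaks and C3-C5 forms. C3-C1 drops to a single bond, and C2-C1 rises to a double bond. The reacting atoms C1, C2, C5 and C3 form a ring of four atoms at the saddle point.

The forecaster reasoned that C5 would have to bridge C2 and C3 above the three-carbon unit. It reasoned that a carbonyl carbon should ease such a bridge, because its pi system could accept electron density from the allylic fragment. The forecaster mistakenly thought that the two amino groups should make C3 nucleophilic toward C5, when in fact they make the far alkene carbon, C1, the nucleophilic one. The forecaster argued that the product should give up the conjugation of the diamino alkene, so that it would not be expected to be much more stable than the reactant. The forecaster judged that a four-centred shift should have a poor orbital arrangement, and it expected the barrier to remain high despite the help it had assumed from the amino groups. The forecaster expected both bonds to C5 to be stretched well beyond their bonded values by nearly equal amounts, so it expected a central transition state.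

The geometry of the saddle point comes next: the calculation gives lengths of 2.03 Å for C3-C5 and 2.06 Å for C2-C5 at the transition state. For the electronic description, charges are IAO charges and bond orders are Wiberg bond orders in the IAO basis, at B3LYP-D3(BJ)/def2-SVP on the data set's geometries. Around the formyl carbon the calculation gives a C3-C5 bond order of 0.40 at the transition state and a C2-C5 bond order of 0.45. The three-carbon unit shows a C2-C1 bond order of 1.26 and a C3-C1 bond order of 1.17. On how far each has come: C3-C5 has made 43% of its change in bond order, and C2-C5 has made 56% of its change in bond order. On the mean of the two, the two forming and breaking bonds have made 49% of their change in bond order on average. The calculation also gives a synchronicity of 0.87 at the transition state. The charges it gives are 0.20 e on C5 at the transition state, -0.40 e on C2 and 0.18 e on C3.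

The question of height needs a convention: unless something else is named, an energy here is an electronic energy at B3LYP-D3/TZVP in the gas phase, and a barrier is counted from the reactant as the data set optimised it on its own. The energies are the RGD1 data set's own, at B3LYP-D3/TZVP; the set assigned the saddle point to this reaction with a trained classifier and reports no path followed from it at a DFT level; bond orders and charges are ours, at B3LYP-D3(BJ)/def2-SVP on the data set's geometries. For the forward direction the calculation gives a barrier of 61.8 kcal/mol in electronic energy at B3LYP-D3/TZVP in the gas phase (above the reactant as the data set optimised it on its own). Between the two sides it gives a reaction energy of 11.3 kcal/mol in electronic energy at B3LYP-D3/TZVP in the gas phase (between the molecules of the two sides, each as the data set optimised it on its own). For the back reaction it gives a 50.6 kcal/mol reverse barrier in electronic energy at B3LYP-D3/TZVP in the gas phase (above the product as the data set optimised it on its own).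

The verdicts are taken item by item. On the forming bond, the blind forecast of 2.15 Å for C3-C5 at the transition state came out 0.12 Å too long, which counts as a hit. On the breaking bond, the forecast of 2.10 Å for C2-C5 came out 0.04 Å too long, which counts as a hit. On the position of the saddle point, the blind forecast that the transition state would be central holds: the transition state is central. On the height, the blind forecast of 32.0 kcal/mol for the barrier in electronic energy at B3LYP-D3/TZVP in the gas phase (above the reactant as the data set optimised it on its own) came out 29.8 kcal/mol too low.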